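`C[C:5](=O)[NH:3]/[C:1](O)=[N:8]/N`

Four atoms make up the ring in which the bonds change at the saddle point: C5, N8, C1 and N3. The starting material `C[C:5](=O)[NH:3]/[C:1](O)=[N:8]/N` carries its acetyl group on N3, with C5 as the carbonyl carbon of that group. N3 is bonded to C1, which also holds a hydroxyl group and is drawn with a double bond to N8. N8 in turn bears an amino group. In the product `[H]/[N:3]=[C:1](\O)[N:8](N)[C:5](C)=O` the acetyl group stands on N8. To get there, C5-N8 forms and N3-C5 breaks. Within the same step N3-C1 rises to a double bond and C1-N8 drops to a single bond. The hydrogen on N3 stays where it is. The whole change is `C[C:5](=O)[NH:3]/[C:1](O)=[N:8]/N>>[H]/[N:3]=[C:1](\O)[N:8](N)[C:5](C)=O`.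

The saddle point and the minima on both sides were optimised at B3LYP-D3(BJ)/def2-SVP, and the two other levels are single points on those structures. A bench chemist who reads a barrier for this acetyl shift wants to know what the number depends on. How does the barrier respond when the dispersion term is left out? What happens to it at ωB97M-V/def2-TZVP?

One convention comes ahead of any energy: what follows is electronic energy at B3LYP-D3(BJ)/def2-SVP in the gas phase wherever nothing else is named, with each barrier counted from the minimum at the reactant end of the path.

The shifts come next, and the dispersion term is the opening item: at B3LYP-D3(BJ)/def2-SVP, in electronic energy, the D3(BJ) dispersion term moves the barrier, counted from the minimum at the reactant end of the path, by 0.8 kcal/mol, which counts as about the same. For the other level, set against B3LYP-D3(BJ)/def2-SVP, ωB97M-V/def2-TZVP//B3LYP-D3(BJ)/def2-SVP moves the barrier, counted from the minimum at the reactant end of the path, by 0.0 kcal/mol, which counts as about the same, both in electronic energy in the gas phase.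

How high, then, is the climb to the four-membered saddle point in each case? In the calculation, with the saddle point and the minima on both sides kept as optimised at B3LYP-D3(BJ)/def2-SVP, the barrier in electronic energy above the minimum at the reactant end of the path in the gas phase comes to 35.7 kcal/mol at B3LYP-D3(BJ)/def2-SVP, 36.4 kcal/mol at B3LYP/def2-SVP and 35.7 kcal/mol at ωB97M-V/def2-TZVP.

What is left to ask is where the product ends up against the starting material. The geometry's own level yields a reaction energy in electronic energy between the minima at the two ends of the path at B3LYP-D3(BJ)/def2-SVP in the gas phase that comes to -6.0 kcal/mol. With the dispersion term switched off, the acetyl shift has a reaction energy in electronic energy between the minima at the two ends of the path at B3LYP/def2-SVP//B3LYP-D3(BJ)/def2-SVP in the gas phase that comes to -4.6 kcal/mol. The remaining single points give a reaction energy in electronic energy between the minima at the two ends of the path at ωB97M-V/def2-TZVP//B3LYP-D3(BJ)/def2-SVP in the gas phase that comes to -4.4 kcal/mol.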